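Let us put on the board what the forecaster looked at: `[CH:9](=[CH:2]\C(=O)NN1CC(=O)NC1=O)/c1cc(Cl)c(C)cc1.[CH:6]1[CH:8]=[CH:1]C[CH:5]=1.c1(C(F)(F)F)cc(NC(=S)NC2CCCCC2)cc(C(F)(F)F)c1>>[CH:8]1[C@H:1]2C[C@@H:5]([CH:6]=1)[C@@H:2]([C@H:9]2c1cc(c(C)cc1)Cl)C(=O)NN1C(=O)NC(=O)C1.C1C(NC(=S)Nc2cc(cc(c2)C(F)(F)F)C(F)(F)F)CCCC1`. The forecaster reasoned that the thiourea would take no covalent part and would act through its two acidic nitrogen-hydrogen groups. It reasoned that the bis(trifluoromethyl)aryl ring would make those groups more acidic, and that they would bind at the acyl carbonyl or the nearby ring carbonyls.

In kind, the step is a Diels-Alder reaction of an unsaturated carbonyl compound with a thiourea beside it.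

On the board, C9 carries the substituted phenyl ring and C2 carries the amide carbonyl. C1 and C5 are the terminal carbons of the diene, and two bonds form: C9-C1 and C2-C5. The thiourea stands unchanged on both sides of the arrow.

The forecaster reasoned that the carbonyl group at C2 would polarise the alkene and make C9 the electrophilic end. It expected the binding at the carbonyl to sharpen this polarisation, so C9-C1 should be the shorter of the two new bonds at the transition state. The forecaster argued that the aryl ring on C9 would help positive character there. It also expected that ring to lose conjugation with the alkene, which should limit how far that bond could advance. The forecaster pictured a concerted transition state with C9-C1 clearly shorter than C2-C5.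

For the barrier, the forecaster reasoned from a simple acrylic partner of the diene. It expected the aryl substituent to raise that barrier through lost conjugation and the binding of the thiourea to lower it again. It judged that in the gas phase the molecules would lie together beforehand, so no association energy should hide in the number.

Now we turn to the calculation and write its numbers beside these thoughts, one at a time. The origin of energies and coordinates is the neural network potential OrbMol v2. The potential approximates ωB97M-V/def2-TZVPD. A small network trained on like steps at the potential's target DFT level corrected both geometries and energies. Gas-phase electronic energy is meant, measured from the starting minimum; at the start of the path the molecules form one complex.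

The whole step carries a -19.5 kcal/mol reaction energy between the minima at either end, the products staying together as one complex. How high is the climb? The step has to clear a 20.1 kcal/mol barrier. The blind guess of 16.0 kcal/mol for the barrier lay 4.1 kcal/mol too low. The start is one located arrangement of the partners, in one conformer, which need not be the lowest.

Now the geometry, and we begin with the product, where C9-C1 and C2-C5 are single bonds in a bicyclic ring system. Those new bonds appear with C9-C1 at 1.57 Å in the path's last minimum and a C2-C5 distance of 1.57 Å at the product end of the path.

Next we look at the saddle point, and we need a measure for the bonds there. GFN2-xTB provided the bond orders, of Wiberg's kind. The old alkene bond shows C9-C2 with a bond order of 1.43 at the saddle. Around the diene carbons we write C1-C8 with a bond order of 1.46, C8-C6 with a bond order of 1.39 and C6-C5 with a bond order of 1.48. The new bonds carry C9-C1 with a bond order of 0.32 and C2-C5 with a bond order of 0.28.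

What remains are the two distances in that same picture. The saddle point shows C9-C1 of length 2.19 Å. The guess of 2.08 Å for C9-C1 ended up 0.11 Å too short. The other new bond shows C2-C5 at 2.24 Å in the transition state. The forecast of 2.52 Å for C2-C5 lay 0.28 Å too long. Not drawn is a hydrogen bond at all three points, from a hydrogen on nitrogen of the aryl cyclohexyl thiourea to a carbonyl oxygen (two bonds from C2). The carbonyl group on the alkene lies away from the diene (exo), and the other approach is not told here.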